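The bonds to make and break can be read off the labelled reaction, `O=C(c1c(OC[CH:2]=[CH2:7])[c:8]c(c(c1)-c1ccc(s1)C)Cl)O>>c1cc(sc1-c1cc(c2OC[C@@H:2]([CH2:7])[c:8]2c1Cl)C(O)=O)C`. The C2-C8 bond forms, and as drawn no bond breaks. C7-C2 becomes single.

As drawn, the step is a five-membered ring closure by an aryl radical onto an allyl group.

What surrounds the reacting atoms? C8 is a carbon of the benzene ring that bears no hydrogen and carries the unpaired electron. Its two ring neighbours bear the chlorine atom and the ether oxygen. That oxygen is joined to a methylene carbon, which is bonded to C2, and C7 is the terminal carbon of the double bond. The carboxylic acid group sits on the ring carbon next to the oxygen-bearing one, and the methylthiophene ring sits on the carbon next to the chlorine-bearing one.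

What does the product look like? Counted round the drawn product, the new ring has five atoms. C7 lies outside that ring as a methylene end and carries the unpaired electron.

How far apart are C2 and C8 at the saddle point, and how long is C7-C2 there? The saddle point has C2-C8 measuring 2.37 Å at the saddle and a C7-C2 distance of 1.34 Å at the saddle point.

What are the lengths on either side of it? The calculation yields C7-C2 measuring 1.32 Å at the start of the path and a C7-C2 distance of 1.48 Å at the product end. For the ring bond, the optimised structure shows C2-C8 measuring 1.52 Å at the path's end.

How high is the climb to this transition state?

Gas-phase free energy (low modes after Grimme, at 298 K and 1 atm) is meant, counted from the starting minimum.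

Both energies and geometries were taken from OrbMol v2, a neural network potential.

The computation finds a barrier of 1.6 kcal/mol. The path was traced from a single initial conformer.

And what is the balance between reactant and product? The step comes with a -35.3 kcal/mol reaction energy from the first minimum to the last. The potential aims to copy ωB97M-V in def2-TZVPD.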